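`C[C@:7](O)([CH2:1][CH:3]=[CH2:4])[CH:2]=[CH2:6]>>C/[C:7](O)=[CH:2]\[CH2:6][CH2:4][CH:3]=[CH2:1]`

`C[C@:7](c1ccccc1)([CH2:1][CH:3]=[CH2:4])[CH:2]=[CH2:6]>>C/[C:7](c1ccccc1)=[CH:2]\[CH2:6][CH2:4][CH:3]=[CH2:1]`

Each of the two reactions drawn here, read from left to right, is a Cope rearrangement.

One swap separates the two drawings: the group on C7 is a hydroxy group in the hydroxy member and a phenyl ring in the phenyl member. Everything else is shared. Each reactant is a diene, a chain of six carbons running C4, C3, C1, C7, C2, C6, with a double bond at each end: C4-C3 on one side, C2-C6 on the other. C7 also carries a methyl group; its four substituents all differ. In both reactions C4-C6 forms and C1-C7 breaks. C3-C1 rises to a double bond, C7-C2 rises to a double bond, C4-C3 drops to a single bond, C2-C6 drops to a single bond. The reacting atoms make a ring of six. Note the position: the changed group sits directly on C7, an atom that loses a bond here, and its own bond to C7 stays intact. Both products are open chains again, now running C1, C3, C4, C6, C2, C7, with the methyl group and the changed group on C7. The hydroxy member ends as an enol, the phenyl member as an alkene with the phenyl ring on its inner double bond; each has a methylene end at C1.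

Either member's barrier starts from the reactant at its lowest located minimum; one set of geometries, from B3LYP-D3(BJ)/def2-SVP, serves both levels; all barriers here are electronic energies in the gas phase; which barrier is the lower is said only for gaps over 1.0 kcal/mol.

The hydroxy member comes to a barrier of 32.3 kcal/mol at B3LYP-D3(BJ)/def2-SVP, the phenyl member to one of 29.9 kcal/mol: the two lie 2.4 kcal/mol apart, and the phenyl member has the lower barrier.

At B3LYP-D3(BJ)/def2-TZVP, the hydroxy member has a barrier of 32.2 kcal/mol and the phenyl member one of 29.5 kcal/mol; between the two lies a gap of 2.7 kcal/mol, the phenyl member being the lower.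

Set against B3LYP-D3(BJ)/def2-SVP, B3LYP-D3(BJ)/def2-TZVP moves the hydroxy member's barrier by -0.1 kcal/mol and the phenyl member's by -0.4 kcal/mol; the gap, the phenyl member's barrier less the hydroxy member's, goes from -2.4 kcal/mol to -2.7 kcal/mol: a move of 0.3 kcal/mol.

Across 249 counted pairs of 192 reactions in this class, a single barrier moves by a median of 0.4 kcal/mol, the gap of a pair by a median of 0.3 kcal/mol, signs left aside; eight of ten gaps stay within 0.6 kcal/mol; counted over the 150 pairs whose gap is called at B3LYP-D3(BJ)/def2-SVP: the same order at B3LYP-D3(BJ)/def2-TZVP in 140, the other order in none, too close to call in 10; the count takes in this pair too.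

For a further pair of this class, take the gap at B3LYP-D3(BJ)/def2-SVP as the estimate of the gap at B3LYP-D3(BJ)/def2-TZVP, usually to within 0.6 kcal/mol; a barrier by itself moves by 0.4 kcal/mol in the median, more than a gap (0.3 kcal/mol) but less than twice as far; none of these numbers says how accurate either level is.

Worked on this pair: a move of 0.3 kcal/mol, within the allowance of 0.6 kcal/mol; and the order stands: the lower barrier is the phenyl member's at B3LYP-D3(BJ)/def2-SVP and at B3LYP-D3(BJ)/def2-TZVP.

How often such an estimate holds was counted on some computed cases of the class; for further cases it may hold less often.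

For steps of this kind the more reliable ωB97M-V/def2-TZVP puts the barrier about 7 kcal/mol higher than B3LYP-D3(BJ)/def2-TZVP does.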